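Which bonds are made and broken, atom by atom, can be read from the drawn step `CO/[C:8](=[N:1]\C)[N-:4][N+:2]#[C:7]c1ccc(F)cc1>>CO[c:8]1[n:1](C)[c:7](-c2ccc(F)cc2)[n:2][n:4]1`. As drawn, from left to right, this step is a ring closure of an N-imidoyl nitrile imine to a 4H-1,2,4-triazole. The one bond to be made is C7-N1, and the drawing shows no bond that breaks. The reactant `C/[N:1]=[C:8](/[N-:4][N+:2]#[C:7]c1ccc(F)cc1)OC` is an open chain of five heavy atoms, N1, C8, N4, N2 and C7, in that sequence, with formal charges on two of them: N4 carries the negative charge and N2 the positive one. C7 is the carbon end of the chain; it is triply bonded to N2 and also bears a phenyl ring with fluorine in the para position. N1 is the nitrogen at the other end; it carries a methyl group and is doubly bonded to C8, which also bears a methoxy group and is singly bonded to N4. The product `CO[c:8]1[n:4][n:2][c:7](-c2ccc(F)cc2)[n:1]1C` is a neutral five-membered ring of those same five atoms, closed by C7-N1. With the ring drawn in alternating single and double bonds, C8-N1 drops to a single bond and N4-C8 rises to a double bond. C7-N2, triple in the reactant, is a double bond in that drawing. N1 has three single bonds, to C7, C8 and its methyl carbon. As its zero a barrier has the reactant at its lowest located minimum; one level serves throughout, B3LYP-D3(BJ)/def2-SVP, and the energies are electronic; a solvent model enters by single points alone, on the geometries optimised in the gas phase. In the gas phase this step's barrier is 5.6 kcal/mol; in a conductor-like polarizable continuum model of acetonitrile it is 6.8 kcal/mol, and the shift is +1.2 kcal/mol. Taking the 44 counted steps of the class together, the median of the shifts is +0.9 kcal/mol, and +0.3 kcal/mol to +1.4 kcal/mol is the span of eight in ten; this step belongs to those counted and lies within that span. As for a further step of this class, the class's rule gives that step's barrier in the conductor-like model of acetonitrile as the one in the gas phase plus 0.9 kcal/mol, plus or minus 0.6 kcal/mol, the span's greatest distance from the median; what the margin covers is the shift's spread among the counted steps, not a model's error; with 0.6 kcal/mol of margin on 0.9 kcal/mol, eight cases of ten share the sign of the shift, while its size runs from +0.3 kcal/mol to +1.4 kcal/mol. Worked through for this step, 5.6 kcal/mol plus 0.9 kcal/mol equals 6.5 kcal/mol, while the conductor-like model of acetonitrile gives 6.8 kcal/mol, so that 0.3 kcal/mol lies between the two, inside the margin; without the 0.9 kcal/mol of the rule the gap is 1.2 kcal/mol.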